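A pyridine ring sits on a four-membered ketone ring, on the ring carbon next to the carbonyl. The step as drawn is `O=[C:5]1[CH2:8][CH2:1][C@@H:3]1c1ccccn1>>O=[C:5]=[CH2:8].c1ccc([CH:3]=[CH2:1])nc1`. As drawn, from left to right, this step is a [2+2] cycloreversion of a cyclobutanone to a ketene and an alkene. In the cyclobutanone, C5 is the carbonyl carbon, bonded to C8 and C3 in the ring. C8 and C1 are the two ring methylene carbons. C3 carries the pyridine ring and one hydrogen, and the pyridine nitrogen is bonded to the ring carbon that bears C3. The product side holds two separate molecules. One is the ketene `[CH2:8]=[C:5]=O`, built from the oxygen, C5 and C8, with C8 as its methylene end. The other is the alkene `[CH2:1]=[CH:3]c1ccccn1`, a vinylpyridine, built from C3 and C1, with C1 as its methylene end. Two ring bonds break, C8-C1 and C3-C5. C8-C5 rises to a double bond, and C5 ends with double bonds to both the oxygen and C8. C1-C3 rises to a double bond as well. C3, a stereocentre in the cyclobutanone as drawn, is an alkene carbon in the product, bonded to the pyridine ring, one hydrogen and C1. One set of geometries, optimised at B3LYP-D3(BJ)/def2-SVP, serves both levels; electronic energies in the gas phase are used throughout; reaction energies are differences between the separate, relaxed molecules of the two sides. This step's reaction energy is 25.2 kcal/mol at B3LYP-D3(BJ)/def2-SVP and 18.5 kcal/mol at B3LYP-D3(BJ)/def2-TZVP; that is a shift of -6.7 kcal/mol. For this class (53 counted steps), the shift has a median of -6.6 kcal/mol, eight of ten from -7.3 kcal/mol to -6.1 kcal/mol; among those counted, this step lies inside that span. For a further step in this class, take 6.6 kcal/mol off its reaction energy at B3LYP-D3(BJ)/def2-SVP to estimate the one at B3LYP-D3(BJ)/def2-TZVP, usually to within 0.7 kcal/mol, as far as that span reaches from the median; such a margin covers the move from one level to the other and says nothing of the error left at the second. Worked on this step, 25.2 kcal/mol less 6.6 kcal/mol makes 18.6 kcal/mol; the value computed at B3LYP-D3(BJ)/def2-TZVP is 18.5 kcal/mol; 0.1 kcal/mol apart, inside the margin.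

How often such an estimate holds was counted on some computed cases of the class; for further cases it may hold less often.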